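Let us take this case slowly. Begin with what has to be made and broken in `COC(OC)[C:1]1([S@@:3](C)=[O:6])CC[CH2:7]1>>COC(OC)[C:1]1=[CH:7]CC1.C[S:3][OH:6]`: H7-O6 has to form, and H7-C7 and C1-S3 have to break. As drawn, from left to right, this step is a sulfoxide syn elimination.

Now read the structures with me. The reactant `COC(OC)[C:1]1([S@@:3](C)=[O:6])CC[CH2:7]1` is built on a four-membered carbon ring. C1 is a ring atom, and you will see that it carries two groups: the dimethoxymethyl group and the methyl sulfoxide group, joined through S3. O6 stands on S3. C7 is the ring neighbour of C1, and H7 is one of its two hydrogens. So H7 has to go from C7 to O6, and S3 has to part from C1. On the other side of the arrow, C7-C1 rises to a double bond in the ring of `COC(OC)[C:1]1=[CH:7]CC1`, S3-O6 drops to a single bond, and S3, O6 and H7 end up in one small molecule, `C[S:3][OH:6]`, with the methyl group still on S3.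

Two conventions come in here, and you will need both along the path. First, energies are given in electronic energy at B3LYP-D3(BJ)/def2-SVP in the gas phase and a barrier is counted from the minimum at the reactant end of the path, unless something else is named. Second, the charges are IAO charges and the bond orders are of Wiberg's kind, in the IAO basis.

Follow the path now from the reactant end, and keep your eye on H7. Where does the transition state lie? The transition state is reached at 55% of the stretch of the path in which the bonds change. Look at H7 and at C1-S3 at that place: the point at 55% of the stretch of the path in which the bonds change has an electronic energy at B3LYP-D3(BJ)/def2-SVP in the gas phase of 26.8 kcal/mol above the minimum at the reactant end of the path, with 1.24 Å for H7-O6 (bond order 0.44), 1.36 Å for H7-C7 (0.44), 2.49 Å for C1-S3 (0.34).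

How high is the climb? The calculation finds a barrier of 26.8 kcal/mol above the minimum at the reactant end of the path, in electronic energy at B3LYP-D3(BJ)/def2-SVP in the gas phase. Beside it stands a barrier of 39.0 kcal/mol above the minimum at the reactant end of the path, in electronic energy at ωB97M-V/def2-TZVP//B3LYP-D3(BJ)/def2-SVP in the gas phase.

Now judge that transition state by its bonds. Is it early, central or late? Judged by how far the bond changes have come at the transition state, 56% on average (under 40% early, over 60% late), the transition state is central; the per cent of the stretch says where it lies on the way, which is another measure.

You will want to know about the hydrogen next. Do H7-C7 and H7-O6 change together, or does one go before the other? Along the path H7-C7 and H7-O6 change together. And where do those two stand at the transition state? At the transition state, H7-C7 and H7-O6 are about equally far along. What about C1-S3, set beside H7-C7? C1-S3 and H7-C7 are about equally far along at the transition state. At which point of the path does each bond reach the middle of its change? H7-O6 reaches half of its change at 54% of the stretch of the path in which the bonds change, H7-C7 reaches half of its change at 54% of that stretch, and C1-S3 reaches half of its change at 51% of that stretch. Along the path the bonds change in one stage.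

Go on along the path and keep your eye on O6, C7 and S3: the point at 97% of the stretch of the path in which the bonds change has an electronic energy at B3LYP-D3(BJ)/def2-SVP in the gas phase of 15.3 kcal/mol above the minimum at the reactant end of the path, with 0.99 Å for H7-O6 (bond order 0.79), 1.90 Å for H7-C7 (0.07), 2.84 Å for C1-S3 (0.07). The point at 97% of that stretch is not the path's end: its energy stands 5.8 kcal/mol above the minimum at the product end of the path. For the whole step, the calculation gives a reaction energy that comes to 9.5 kcal/mol between the minima at the two ends of the path, in electronic energy at B3LYP-D3(BJ)/def2-SVP in the gas phase. A basis as small as def2-SVP describes oxidised sulfur poorly. On the same geometries the more reliable ωB97M-V/def2-TZVP gives this step a reaction energy of +18.1 kcal/mol.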